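Start with the ring of atoms in which the bonds change, and to find it, read the reaction as drawn: `CC(=O)[C:1]#[N+:2][O-:5].c1ccc([C:8]#[CH:6])nc1>>CC(=O)[c:1]1[n:2][o:5][cH:6][c:8]1-c1ccccn1`. The step drawn here, read from left to right, is a 1,3-dipolar cycloaddition of a nitrile oxide to an alkyne.

What are the two molecules? On the left you have `CC(=O)[C:1]#[N+:2][O-:5]`, the nitrile oxide. Its reacting chain runs from C1 through N2 to O5. C1 is joined to N2 by a triple bond, N2 carries a formal positive charge, and O5 carries a formal negative charge and has no other neighbour. C1 bears one further group, an acetyl group, whose carbonyl carbon is bonded directly to C1.

The partner is `[CH:6]#[C:8]c1ccccn1`, the alkyne. Its triple bond joins C8 and C6. C6 is the terminal carbon and bears a hydrogen atom. C8 bears a pyridine ring, attached through the ring carbon next to the pyridine nitrogen.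

Which atoms make up the ring, then? At the saddle point the reacting atoms form a ring of five: C1, N2 and O5 from the nitrile oxide, C8 and C6 from the alkyne.

Which ends join? You can read that from the product. Two bonds form: C1-C8 joins the carbon of the nitrile oxide to the alkyne carbon that bears the pyridine ring, and O5-C6 joins the oxygen to the terminal carbon. C1-N2 and C8-C6 are both triple on the left, and neither stays triple on the right.

What is new in `CC(=O)[c:1]1[n:2][o:5][cH:6][c:8]1-c1ccccn1`? The two new bonds close a five-membered ring, an isoxazole, with N2 and O5 as neighbours and no formal charge on either. In that ring C1 now bears the acetyl group, C8 the pyridine ring and C6 its hydrogen atom.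

Both barriers count from the separated molecules, at B3LYP-D3(BJ)/def2-SVP, with geometries and harmonic frequencies of that level, as ideal gases at 298.15 K and 1 atm each; in this class two molecules meet at the saddle point. The Gibbs free energy of activation is the electronic barrier plus the changes in zero-point energy and thermal enthalpy, plus the entropy term, which is minus the temperature times the change in entropy. A correction of +12.1 kcal/mol leads from 8.6 kcal/mol in electronic energy to 20.7 kcal/mol in free energy. Two molecules become one unit at the saddle point, so free motion turns into vibration: the entropy term alone comes to +11.9 kcal/mol. 118 reactions counted for the class: a median correction of +13.4 kcal/mol, four in five between +11.8 kcal/mol and +15.2 kcal/mol; here it lies inside that range. Adding 13.4 kcal/mol to the electronic barrier of each of these reactions gave the one in free energy to within 1.8 kcal/mol in at least four cases in five: the margin to keep. Here: 22.0 kcal/mol by the sum, 20.7 kcal/mol by the calculation: 1.3 kcal/mol apart, inside the margin.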